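In the reaction `C=[CH:1]C/[CH:2]=[CH:4]/C>>C=[C:1]1C[CH:2]1[CH2:4]C`, a terminal methylene group is double-bonded to C1, a methyl group sits on C4, and a saturated methylene group links C1 to C2. Sorted by what happens to the bonds, this step stands with steps that start from one molecule, from a public data set, recomputed at one level, in which likewise a carbon-carbon bond forms, a carbon-hydrogen bond forms, a carbon-hydrogen bond breaks and a carbon-carbon double bond becomes a single bond. The sorting looks at the changing bonds and at which of them share an atom, at nothing beyond in the molecule; the members hold up to 9 non-hydrogen atoms. The reactant is an open chain of six carbons with two carbon-carbon double bonds: one joins C1 to the terminal methylene carbon, and the other joins C2 to C4 and is drawn trans. C1 bears the hydrogen H1, and C2 and C4 each bear one further hydrogen. The C1-H1 bond breaks and the C4-H1 bond forms, which carries H1 from C1 to C4. In the same step the C2-C1 bond forms and C2-C4 drops to a single bond. At the saddle point, C1, H1, C4 and C2 make up a ring of four atoms. The product is a methylenecyclopropane: the new C2-C1 bond closes a three-membered ring of C1, C2 and the linking methylene carbon. In it, C1 bears the exocyclic methylene group and no hydrogen, C2 bears an ethyl group whose methylene carbon is C4, and C4 bears the former H1 beside its methyl group. The two barriers told here count from the minimum at the reactant end of the path; in this class one molecule passes through the saddle point; all at B3LYP-D3(BJ)/def2-SVP in the gas phase, the geometries and harmonic frequencies too. The energy that vibrations keep at absolute zero, the zero-point energy, differs between starting point and saddle point: that difference is added to the electronic barrier. -3.5 kcal/mol: that is the correction of this step, whose barrier is 85.1 kcal/mol in electronic energy and 81.6 kcal/mol with zero-point energy. Four in five of 53 counted steps of the class show a correction from -4.1 kcal/mol to -2.7 kcal/mol, median -3.5 kcal/mol; this step's correction lies inside that range. To estimate a further step of this class, take 3.5 kcal/mol off its electronic barrier and expect to be within 0.8 kcal/mol, as for at least four in five counted steps. Here: 85.1 kcal/mol less 3.5 kcal/mol leaves 81.6 kcal/mol, against 81.6 kcal/mol computed: 0.0 kcal/mol apart, inside the margin.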